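`COC(=O)[N-:5][N+:8](C)=[CH2:6].C1CC1[CH:2]=[CH2:7]`

Two bonds have to be made, C6-C7 and N5-C2, and I write the step down to see them: `COC(=O)[N-:5][N+:8](C)=[CH2:6].C1CC1[CH:2]=[CH2:7]>>COC(=O)[N:5]1[N:8](C)[CH2:6][CH2:7][C@H:2]1C1CC1`. As drawn, from left to right, this step is a 1,3-dipolar cycloaddition of an azomethine imine to an alkene.

I go through the left partner atom by atom. N5 carries the formal negative charge and a methoxycarbonyl group. N8 carries the formal positive charge and a methyl group. N8 is bonded to N5 and double-bonded to C6, a methylene carbon.

Now the right partner. C2 and C7 are the two alkene carbons. C7 is a bare methylene end. C2 holds one hydrogen and the cyclopropyl group.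

I pair the ends. C6 meets C7. N5 meets C2. Two drawn double bonds change as well. C6-N8 drops to a single bond. C7-C2 drops to a single bond. The drawn product is `COC(=O)[N:5]1[C@H:2](C2CC2)[CH2:7][CH2:6][N:8]1C`. It has a five-membered ring with two neighbouring nitrogen atoms. I walk round that ring to check the labels: N5, N8, C6, C7, C2, and back to N5. The formal charges on N5 and N8 are gone.

Now the calculation comes in, and I fix its terms. The setting, unless another is named: electronic energy, B3LYP-D3(BJ)/def2-SVP, the gas phase, with a barrier measured from the complex of the two partners. Bond orders are Wiberg bond orders in the IAO basis. The transition state here is exo, with the cyclopropyl group as the reference.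

I take the path one point at a time. Where does the transition state lie? The transition state comes at 31% of the stretch of the path in which the bonds change.

I look at C6 and C7 there, then at N5 and C2. 31% into the stretch of the path in which the bonds change, the electronic energy at B3LYP-D3(BJ)/def2-SVP in the gas phase stands at 4.9 kcal/mol above the complex of the two partners; C6-C7 is 2.22 Å long (bond order 0.35), N5-C2 is 2.42 Å long (0.21).

How far have the bond changes come at that point? Judged by how far the bond changes have come at the transition state, 27% on average (under 40% early, over 60% late), the transition state is early; the per cent of the stretch says where it lies on the way, which is another measure.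

How high is the barrier? The calculation finds a barrier of 4.9 kcal/mol at B3LYP-D3(BJ)/def2-SVP in the gas phase, in electronic energy, above the complex of the two partners. Beside it stands a barrier of 8.3 kcal/mol at ωB97M-V/def2-TZVP//B3LYP-D3(BJ)/def2-SVP in the gas phase, in electronic energy, above the complex of the two partners.

Along the path the bonds change in one stage.

I stay with the same two atom pairs, C6 with C7 and N5 with C2, and go on to the far side of the barrier. 99% into the stretch of the path in which the bonds change, the electronic energy at B3LYP-D3(BJ)/def2-SVP in the gas phase stands at 32.2 kcal/mol below the complex of the two partners; C6-C7 is 1.54 Å long (bond order 0.98), N5-C2 is 1.65 Å long (0.86). From the point at 99% of that stretch the energy has 14.1 kcal/mol yet to fall to the minimum at the product end of the path. The step carries a -46.3 kcal/mol reaction energy at B3LYP-D3(BJ)/def2-SVP in the gas phase, in electronic energy, between the minima at the two ends of the path.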